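`c1[c:6]([c:7](-[c:4]2[cH:1]ccc([c:3]2[OH:5])-c2cc3cc(/C(N)=N/[H])ccc3[nH]2)[cH:8]c(c1)F)[OH:2]`

The part that moves is the bond C7-C4, the single link between two benzene rings in this molecule: `c1[c:6]([c:7](-[c:4]2[cH:1]ccc([c:3]2[OH:5])-c2cc3cc(/C(N)=N/[H])ccc3[nH]2)[cH:8]c(c1)F)[OH:2]`. No bond forms or breaks: this is a turn around the bond between two aromatic rings, by way of the flat form. The ring of C7 also carries a fluorine on the carbon beside C8, while the ring of C4 holds, on the carbon beside C3, an indole whose benzene half bears an amidine group. Around C7-C4, C6 bears a hydroxy group, C8 bears a hydrogen, C3 bears a hydroxy group and C1 bears a hydrogen. The energies and coordinates stem from OrbMol v2 (a neural network potential).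

The forecaster began with the flat form, where the hydroxyl on C6 was pressed against H1 and H8 was pressed against O5, and judged the cost moderate: two oxygen-against-hydrogen contacts and no oxygen-against-oxygen contact, worse than plain biphenyl yet milder than a pair of methyl groups. It expected the inter-ring bond to stretch and the rings to splay in partial relief. For the start it pictured a twisted form with the hydroxyls on the same side, the hydroxyl at C3 keeping its hydrogen aimed at a supposed benzimidazole nitrogen in a six-membered chelate (a mistake, as the heterocycle is an indole, whose N-H nitrogen has no free lone pair for such a chelate) and offering the lone pairs of O5 toward the other ring. The hydroxyl on C6 could then donate to O5 across the twisted bond, provided the rings stood well apart in angle. Losing that hydrogen bond on the way to the flat form was counted as a further charge on top of the strain. Against these costs it set some repayment from conjugation in the flat form and a weak contact between H8 and O5, and it treated the amidine and the fluorine as bystanders. Adding these terms, it committed to a single figure for the barrier.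

The calculation followed the rotation through three points, called here before the turn, at the saddle point and after the turn. The twist of one ring against the other moves from about 55° through 0° in the transition structure to about 55°, and the guess for the twist at the start, 53°, lay about 2° too narrow. At the transition state C6 faces C1 and C8 faces C3, and the torsion C6-C7-C4-C3 measures 180° in the transition state. Where C6 passes C1, the nearest approach is O2···H1 at 1.95 Å; where C8 passes C3, the nearest approach is H8···O5 at 1.95 Å. The potential imitates ωB97M-V in def2-TZVPD. C7-C4 moves from 1.49 Å through 1.50 Å at the transition state to 1.49 Å, and the angle C6-C7-C4 goes from 121° through 124° at the saddle to 121°. Energies are gas-phase electronic energy, counted from the first minimum. The rotation makes a climb of 7.7 kcal/mol to the saddle point. One starting conformer underlies the barrier. For the barrier the forecast stood at 8.0 kcal/mol, 0.3 kcal/mol too high. The end lies at 0.1 kcal/mol against the start, which counts as level. A second flat form, C6 beside C3, was left out.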